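What barrier does the step below have, how does it stand among the steps of its class, and what allowance does a next step of that class need?

On the left of `COc1ccc(/[N:5]=[CH:1]/[CH:3]=[CH:2]\[O:6][C:9](C)=O)cc1>>COc1ccc([N:5](/[CH:1]=[CH:3]\[CH:2]=[O:6])[C:9](C)=O)cc1`, a para-methoxyphenyl ring sits on N5 and an acetyl group sits on O6. The step drawn here, read from left to right, is a 1,5-shift of an acyl group from oxygen to nitrogen.

In the reactant, N5 is joined to C1 by a double bond. C1 bears one hydrogen and is joined by a single bond to C3. C3 and C2 each bear one hydrogen and share a double bond, drawn with C1 and O6 on the same side of it. O6 stands on C2, and the open chain N5, C1, C3, C2, O6 places three carbons between the nitrogen and the oxygen. C9 is the carbonyl carbon of the acetyl group: it bears a methyl group and a doubly bonded oxygen, and its third bond goes to O6. Both molecules are neutral, and neither drawing has a formal charge on any atom.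

In this step, N5-C9 forms and O6-C9 breaks. N5-C1 drops to a single bond and C1-C3 rises to a double bond. C3-C2 drops to a single bond and C2-O6 rises to a double bond. In the product `COc1ccc([N:5](/[CH:1]=[CH:3]\[CH:2]=[O:6])[C:9](C)=O)cc1`, N5 now bears the para-methoxyphenyl ring, the acetyl group and C1, as the nitrogen of an amide. C2 now bears one hydrogen and doubly bonded O6, as an aldehyde end, and the new C1-C3 double bond is drawn with N5 and C2 on the same side.

Electronic energies in the gas phase, barriers from the reactant at its lowest located minimum; both levels on geometries from B3LYP-D3(BJ)/def2-SVP. This step's barrier is 12.8 kcal/mol at B3LYP-D3(BJ)/def2-SVP and 15.0 kcal/mol at B3LYP-D3(BJ)/def2-TZVP: it moves by +2.2 kcal/mol. In its class, 146 steps computed alike, the same change comes to +2.0 kcal/mol in the median and to between +0.8 kcal/mol and +2.7 kcal/mol in eight of ten: this step lies inside that span. For a next step computed alike expect the barrier at B3LYP-D3(BJ)/def2-TZVP within 1.2 kcal/mol of its barrier at B3LYP-D3(BJ)/def2-SVP plus the class's median: eight of ten or more of the counted steps lay inside. Taken as it is, this step's barrier at B3LYP-D3(BJ)/def2-SVP misses the one at B3LYP-D3(BJ)/def2-TZVP by 2.2 kcal/mol; the class's median added gives a sum of 14.8 kcal/mol, 0.2 kcal/mol away: within the allowance. This step is one of the 146 steps counted.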